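Four atoms react here, and each carries one plain group in `C/[N:3]=[C:6](C)/[C:2](O)=[CH:9]\C>>C[N:3]1[C:6](C)=[C:2](O)[C@H:9]1C`: a methyl group on N3, a methyl group on C6, a hydroxyl group on C2, and on C9 a methyl group with a hydrogen beside it. The steps of its class are taken from two public data sets and computed anew: those in which the same pattern of bonds between the same elements forms, breaks and changes in order.

I read the starting material `C/[CH:9]=[C:2](O)\[C:6](C)=[N:3]\C` as two halves joined by one single bond between C6 and C2. One half is an imine: N3 is double-bonded to C6, and its methyl group is the one other substituent on that nitrogen. The other half is an enol: C2 is double-bonded to C9 and holds the hydroxyl group. That makes an open chain of four atoms, N3, C6, C2 and C9, with a double bond at each end and a single bond in the middle. The molecule has no ring, and the drawing fixes the geometry at both double bonds.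

The two ends of that chain are N3 and C9, so a bond between them ties the chain into a loop. C9-N3 forms. C2-C9 drops to a single bond. C6-N3 drops to a single bond. C2-C6 rises to a double bond. Nothing breaks outright, and no bond to hydrogen changes. At the saddle point the reacting atoms form a ring of four atoms.

The product `C[C:6]1=[C:2](O)[C@@H:9](C)[N:3]1C` is a four-membered ring with one nitrogen and three carbons. N3 is now an amine nitrogen with three single bonds, the hydroxyl group sits on the ring's double bond, and C9 is a saturated stereocentre, drawn as one configuration.

Electronic energies in the gas phase, barriers from the minimum at the reactant end of the path; both levels on geometries from B3LYP-D3(BJ)/def2-SVP. -0.5 kcal/mol: by so much this step's barrier moves from B3LYP/def2-SVP, 49.4 kcal/mol, to B3LYP-D3(BJ)/def2-SVP, 48.9 kcal/mol. In its class, 261 steps computed alike, the same change comes to -0.1 kcal/mol in the median and to between -0.7 kcal/mol and +0.4 kcal/mol in eight of ten: this step lies inside that span. Between B3LYP/def2-SVP and B3LYP-D3(BJ)/def2-SVP the class's median move is small, -0.1 kcal/mol: on a next step of this class computed alike it is the allowance that counts: 0.6 kcal/mol around the barrier at B3LYP/def2-SVP with the median added, as in eight of ten or more of these steps. On this step itself 49.4 kcal/mol with the median added gives 49.3 kcal/mol, 0.4 kcal/mol from the 48.9 kcal/mol at B3LYP-D3(BJ)/def2-SVP: within that allowance; without the median added the miss is 0.5 kcal/mol; this step is one of the 261 steps counted.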